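`CC[C:2](C)=[N+:4]=[N-:8].O=[N+]([O-])[CH:7]=[CH2:5]`

Two new bonds have to be made here: C2-C7 forms and N8-C5 forms. No bond of the drawn structures is lost outright. The partners are the diazo compound `CC[C:2](C)=[N+:4]=[N-:8]` and nitroethene `O=[N+]([O-])[CH:7]=[CH2:5]`. In the diazo compound, C2 carries an ethyl and a methyl group and is joined to N4, which in turn is joined to the terminal N8. In nitroethene, C7 carries the nitro group and C5 is the plain methylene end. C2 goes to C7 and N8 goes to C5, so the reacting atoms C2, N4, N8, C5 and C7 close a ring of five atoms. The product is `CC[C@:2]1(C)[N:4]=[N:8][CH2:5][C@@H:7]1[N+](=O)[O-]`.

The other bonds of that ring have to adjust as well. C2-N4 drops to a single bond, and C7-C5 drops to a single bond. C2 and C7 both end up as stereocentres in the product, with the nitro group still on C7, next to the carbon that bears the ethyl and methyl groups.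

That leaves some questions for anyone planning around this step. Do the bond changes come in one go, or is there a resting place on the way? Where on the path does the top of the hill lie? How high is it? And how do the two new bonds look at the middle of the path and at its end?

Two conventions are needed for what comes next. For the energies, the level is B3LYP-D3(BJ)/def2-SVP in the gas phase and the energies are given in electronic energy, unless something else is named; a barrier is counted from the complex of the two partners. For the bonds, the bond orders are of Wiberg's kind, in the IAO basis.

On the matter of a resting place, the computed path is clear: along the path the bonds change in one stage. As for the top of the hill, the transition state lies at 43% of the stretch of the path in which the bonds change, and judged by how far the bond changes have come, the transition state is early.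

What does that hill cost? The calculation finds a barrier in electronic energy above the complex of the two partners at B3LYP-D3(BJ)/def2-SVP in the gas phase that comes to 9.8 kcal/mol. A second energy evaluation on the same geometries returns a barrier in electronic energy above the complex of the two partners at ωB97M-V/def2-TZVP//B3LYP-D3(BJ)/def2-SVP in the gas phase that comes to 10.3 kcal/mol.

Now for a look at the molecule itself, with an eye on the two gaps that are closing, the one at the carbon with the nitro group and the one at the methylene end. Just past the summit, 50% into the stretch of the path in which the bonds change, the electronic energy at B3LYP-D3(BJ)/def2-SVP in the gas phase stands at 9.3 kcal/mol above the complex of the two partners; C2-C7 is 2.26 Å long (bond order 0.36), N8-C5 is 2.03 Å long (0.48).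

How far along does each new bond reach its midpoint? In the calculation, C2-C7 is half changed at 59% of the stretch of the path in which the bonds change, while N8-C5 is half changed at 52% of that stretch.

What remains is the product end of the path, where the thing to check is whether the ring already has bond lengths one can recognise as ordinary ring bonds, and where the energy stands against the starting complex. Close to the end, 98% into the stretch of the path in which the bonds change, the electronic energy at B3LYP-D3(BJ)/def2-SVP in the gas phase stands at 20.5 kcal/mol below the complex of the two partners; C2-C7 is 1.72 Å long (bond order 0.86), N8-C5 is 1.53 Å long (0.95).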